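Start with what sits on the reacting atoms in the reaction as drawn: `C[C:6]#[N+:5][O-:8].CC[C:3]#[C:1]C(=O)OC>>CC[c:3]1[c:6](C)[n:5][o:8][c:1]1C(=O)OC`.

The step drawn here, read from left to right, is a 1,3-dipolar cycloaddition of a nitrile oxide to an alkyne.

The nitrile oxide `C[C:6]#[N+:5][O-:8]` has a chain of three atoms, C6, N5 and O8. C6 carries a methyl group and is triple-bonded to N5; N5 bears a formal positive charge and O8, at the end of the chain, a formal negative one. The alkyne `CC[C:3]#[C:1]C(=O)OC` has its triple bond between C3 and C1. An ethyl group sits on C3, and C1 carries a methyl ester group, with the carbonyl carbon bonded straight to C1. The two ends of the chain meet the two alkyne carbons: C6-C3 forms at the carbon end, and O8-C1 forms at the oxygen end. The product `CC[c:3]1[c:6](C)[n:5][o:8][c:1]1C(=O)OC` is an isoxazole, a ring of five atoms. In its drawing, C6-N5 is a double bond where the nitrile oxide has a triple one, and C3-C1 is a double bond where the alkyne has a triple one. N5 and O8 carry no formal charge there.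

No structure was relaxed in a solvent model: each such model acts on the gas-phase geometries as they are; each barrier stands above the separated molecules; the level is B3LYP-D3(BJ)/def2-SVP throughout, and the kind of energy is electronic.

For this step a barrier of 11.4 kcal/mol in the gas phase stands beside one of 12.2 kcal/mol in a conductor-like polarizable continuum model of acetonitrile; the shift with the change of medium is +0.8 kcal/mol.

In the class as counted, 285 steps, eight of ten shifts lie from +1.1 kcal/mol to +2.9 kcal/mol, around a median of +2.0 kcal/mol; this step, itself counted, lies below that span.

Turning to a further step of this class, its barrier in the gas phase plus 2.0 kcal/mol stands for the one in the conductor-like model of acetonitrile, in most cases within 0.9 kcal/mol, the span's greatest distance from the median; the margin is on the shift alone, not on how true the continuum model is.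

Taking this step as the case, 11.4 kcal/mol plus 2.0 kcal/mol is 13.4 kcal/mol; the calculation in the conductor-like model of acetonitrile gives 12.2 kcal/mol, so that 1.2 kcal/mol lies between the two, outside the margin; with nothing added the gap would be 0.8 kcal/mol: on this step the rule does worse than leaving the barrier as it is.

How often such an estimate holds was counted on some computed cases of the class; for further cases it may hold less often.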